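A synthetic chemist reading this result should first note what the forecaster had: the drawn structures and the bonds that change, and not one number from the calculation. The step as drawn is `Clc1ccc(cc1Cl)C[N:2](CCC[CH2:4][Br:3])C[C@H](CNc1[nH]c2c(cccc2)c(=O)c1)CO>>Clc1ccc(C[N+:2]2(C[C@H](CNc3cc(=O)c4c([nH]3)cccc4)CO)[CH2:4]CCC2)cc1Cl.[Br-:3]`. In kind, the step is a displacement of bromide by an amine of the same chain, which closes a ring. In the reactant, N2 carries three groups: a four-carbon chain ending in C4 and Br3, a dichlorobenzyl group, and the chain that runs to the bicyclic ring system. N2-C4 forms and C4-Br3 breaks. The product holds a five-membered ring with a positively charged nitrogen, and bromide stands apart as an anion.

The forecaster reasoned that a neutral molecule would give a separated cation and anion here, and that nothing would screen that charge in the gas phase. It reasoned that this charge separation would be the main cost of the step. The forecaster thought the tether should help since the two reacting ends would give up little freedom. Bromide should be a good leaving group, and the forecaster thought the hydroxyl group or the hydrogens on nitrogen might reach the departing bromide. Against this, the forecaster expected some cost from a ring closure that could not reach a straight line of attack. It also assumed that the dichlorobenzyl group would slightly reduce the nucleophilicity of the nitrogen. The forecaster concluded that the barrier should lie below that of an untethered amine and alkyl halide in the gas phase. The forecaster pictured a transition state with the carbon-bromine bond well stretched and the new nitrogen-carbon bond largely formed.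

Coordinates and energies are those of OrbMol v2 (a neural network potential). The scale is gas-phase free energy (1 atm, 298 K, low modes treated after Grimme), from the minimum on the reactant side. The calculation gives the step a barrier of 23.3 kcal/mol. The blind guess of 25.0 kcal/mol for the barrier came out 1.7 kcal/mol too high. Next comes a reaction energy that comes to -2.2 kcal/mol between the minima at either end, where the products lie together as an ion pair. The path began from a single starting conformer.

Now the geometry of the two changing bonds. The bond orders are Wiberg values, from GFN2-xTB. Turning to the ring bond, the optimised structures set N2-C4 at 1.52 Å in the path's last minimum beside N2-C4 of length 2.12 Å at the saddle point. The guess of 2.05 Å for N2-C4 proved 0.07 Å too short. That bond carries a bond order of 0.26 for N2-C4. At the saddle point, the new bond is thus less fully formed than the forecaster pictured. The bond to bromine carries a bond order of 0.61 for C4-Br3. Its lengths in the calculation are C4-Br3 at 1.95 Å at the reactant end of the path and C4-Br3 at 2.43 Å at the saddle point. The guess of 2.60 Å for C4-Br3 came out 0.17 Å too long. The potential aims to copy ωB97M-V with def2-TZVPD.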